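`CC[C:1]1=[CH:4][S:6][C:3](C)(C)[CH:5]=[CH:2]1>>CC/[C:1]([CH:4]=[S:6])=[CH:2]/[CH:5]=[C:3](C)C`

`C[C:3]1(C)[CH:5]=[CH:2][C:1](c2cc(F)cc(F)c2)=[CH:4][S:6]1>>C[C:3](C)=[CH:5]/[CH:2]=[C:1](/c1cc(F)cc(F)c1)[CH:4]=[S:6]`

Taken from left to right as drawn, the one reaction is a six-electron ring opening of a 2H-thiopyran, in which the bond from sulfur to the saturated ring carbon breaks, to an open-chain thiocarbonyl compound with a cis middle double bond and so is the other.

One group differs between the two structures: C1 carries an ethyl group in the ethyl member and a 3,5-difluorophenyl ring in the 3,5-difluorophenyl member. Note to self on reading the drawings: the left-hand side of each arrow is a six-membered ring of five carbons and one sulfur. Its atoms in ring order are C1, C4, S6, C3, C5 and C2, and C3 is the saturated carbon, carrying two methyl groups. The right-hand side of each arrow is an open chain, in label order S6, C4, C1, C2, C5, C3, with sulfur at one end and C3 at the other.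

The bond changes are the same for both members. S6-C3 breaks, and every bond on the right-hand side joins atoms already bonded on the left-hand side. S6-C4 rises to a double bond, C3-C5 rises to a double bond, and C2-C1 rises to a double bond. C5-C2 drops to a single bond, and C1-C4 drops to a single bond.

The changed group sits on C1 on each side, so it stands on an atom whose bonds change. It is on neither end of the broken bond: S6 lies two bonds from C1 by way of C4, and C3 lies three bonds from C1 by way of C2 and C5. On the right-hand side those two paths are the two arms of the chain, with the group as a branch at C1.

For both members the reaction energy is taken between the reactant and the product, each at its lowest located minimum, right-hand side less left-hand side; reaction energies are ranked with their signs, the more negative being the lower, and not ranked at 1.0 kcal/mol or less apart; the level B3LYP-D3(BJ)/def2-SVP and the gas phase are common to the four reaction energies; the four numbers rest on the structures optimised at B3LYP-D3(BJ)/def2-SVP, on which the harmonic frequencies are computed at the same level; the conditions behind a free energy are an ideal gas at 1 atm for each molecule, and 298.15 K.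

The reaction energies in electronic energy are 10.5 kcal/mol (the ethyl member) and 13.8 kcal/mol (the 3,5-difluorophenyl member); the ethyl member's reaction energy is the lower of the two, by 3.3 kcal/mol.

In free energy the ethyl member shows a reaction energy of 7.7 kcal/mol, the 3,5-difluorophenyl member one of 10.5 kcal/mol: a difference of 2.8 kcal/mol, and the ethyl member lies lower.

The difference, the 3,5-difluorophenyl member's reaction energy less the ethyl member's, is itself a reaction energy: that of a formal exchange, the 3,5-difluorophenyl member's reaction run forwards and the ethyl member's run backwards.

On going from electronic energy to free energy the reaction energy of the ethyl member shifts by -2.8 kcal/mol, the one of the 3,5-difluorophenyl member by -3.3 kcal/mol; the difference reads +3.3 kcal/mol in electronic energy and +2.8 kcal/mol in free energy and so changes by 0.5 kcal/mol.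

From 205 reactions of this class 222 pairs were formed and counted: signs aside, the median is 2.8 kcal/mol for a reaction energy's shift and 0.3 kcal/mol for a difference's change, and 0.6 kcal/mol bounds the change in eight pairs out of ten; for the 181 pairs that can be ranked in electronic energy, the ranking in free energy is the same in 171, reversed in none and too close to call in 10; this pair is part of that count.

If a further pair from the class is to be judged, estimate the difference in free energy by the one in electronic energy; eight times out of ten the two lie within 0.6 kcal/mol; of the 181 ranked pairs the ranking survives in 171; for a single reaction energy the median shift is 2.8 kcal/mol, two times the difference's 0.3 kcal/mol or more; agreement between the two settings is counted; the accuracy of the harmonic treatment is a separate matter.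

This pair: a change of 0.5 kcal/mol in the difference, within the 0.6 kcal/mol that covers eight pairs in ten; and the ethyl member keeps the lower reaction energy from electronic energy to free energy.

How often such an estimate holds was counted on some computed cases of the class; for further cases it may hold less often.

On the same geometries the more reliable ωB97M-V/def2-TZVP gives electronic reaction energies of +17.5 kcal/mol for the ethyl member and +19.8 kcal/mol for the 3,5-difluorophenyl member.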